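The question is this: in `COC(=O)[N:6]=[N+:9]=[N-:7].CC[CH:1]=[C:2](C)C>>CC[C@H:1]1[N:6](C(=O)OC)[N:9]=[N:7][C:2]1(C)C`, which bonds change between which atoms, and what sits at those atoms? The step drawn here, read from left to right, is a 1,3-dipolar cycloaddition of an azide to an alkene.

N6-C1 and N7-C2 are the two bonds to be made, and no bond breaks as drawn. C1-C2 drops to a single bond, and N6-N9 drops to a single bond. The azide is `COC(=O)[N:6]=[N+:9]=[N-:7]`: N6 carries a methyl ester carbonyl group, N9 is the central nitrogen with a formal positive charge, and N7 is the terminal nitrogen with a formal negative charge. The alkene is `CC[CH:1]=[C:2](C)C`: C1 carries an ethyl group and one hydrogen, and C2 carries two methyl groups. The product `CC[C@H:1]1[N:6](C(=O)OC)[N:9]=[N:7][C:2]1(C)C` is an uncharged five-membered ring of C1, N6, N9, N7 and C2, with N9 and N7 joined by a double bond. N6 there binds C1, N9 and the carbonyl carbon of the ester group. C1 is drawn as a stereocentre.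

Every structure stays as optimised in the gas phase; a solvent model changes the energy alone; every barrier is taken from the separated molecules; one level serves throughout, B3LYP-D3(BJ)/def2-SVP, and the energies are electronic. For this step a barrier of 12.6 kcal/mol in the gas phase stands beside one of 13.1 kcal/mol in a conductor-like polarizable continuum model of toluene: a change of +0.5 kcal/mol. Looking at all 759 counted steps of this class, eight of ten shifts lie from +0.4 kcal/mol to +1.6 kcal/mol, around a median of +0.9 kcal/mol; this step is one of the counted; it lies within that span. Where a further step of this class comes in, the class's rule gives that step's barrier in the conductor-like model of toluene as the one in the gas phase plus 0.9 kcal/mol; the margin on that is 0.7 kcal/mol (so far does the span reach from its median); the margin is as wide as the shift scatters in the class and says nothing of a model's accuracy; with 0.7 kcal/mol of margin on 0.9 kcal/mol, eight cases of ten share the sign of the shift, while its size runs from +0.4 kcal/mol to +1.6 kcal/mol. With this step's own numbers the rule reads 12.6 kcal/mol plus 0.9 kcal/mol, or 13.5 kcal/mol; the barrier computed in the conductor-like model of toluene is 13.1 kcal/mol, and that leaves 0.4 kcal/mol, inside the margin; with nothing added the gap would be 0.5 kcal/mol. This step's gas-phase barrier is better taken from ωB97M-V/def2-TZVP, which on the same geometries gives 20.2 kcal/mol.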